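`CC[S+:6]([CH2:5][CH3:1])[CH-:3]c1ccccc1>>[CH2:1]=[CH2:5].CC[S:6][CH2:3]c1ccccc1`

`CC[S+:6]([CH2:5][CH3:1])[CH-:3]C#N>>[CH2:1]=[CH2:5].CC[S:6][CH2:3]C#N`

One class holds both reactions shown: taken from left to right as drawn, either one is an alpha',beta elimination of a free sulfonium ylide over five centres, the ylide carbon taking the beta hydrogen, giving an alkene and a sulfide.

In both members the same atoms carry the same labels, and the same bonds change. The left-hand side of each reaction is one molecule, a sulfonium ylide: S6 carries a positive formal charge, and C3, bonded to it, a negative one. S6 also bears two ethyl groups; one of them holds C5, bonded to S6, and C1, which carries H1. The right-hand side of each reaction is two molecules: ethene, made of C1 and C5, and a neutral sulfide in which S6 is bonded to C3 and to the other ethyl group. The right-hand side has H1-C3 as a new bond, and C1-C5, single on the left-hand side, is double there. H1-C1 and C5-S6 are gone, and the two formal charges are gone as well. C3 ends with two hydrogens, the former H1 and the one it held from the start. The one group that is changed is the substituent on C3: a phenyl group in the phenyl member, a cyano group in the cyano member. On both sides this group stands directly on C3, an atom whose bonds change, and S6 is bonded to that same atom. C1 and C5 lie further off, beyond S6 on the left-hand side and in the separate ethene on the right-hand side.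

Structures are not part of the comparison: reactants and products are the gas-phase ones in both media; for both members the reaction energy is taken between the separate, relaxed molecules of the two sides, right-hand side less left-hand side; lower means more negative or less positive, and a lower member is named only where the two differ by more than 1.0 kcal/mol; the reaction energies compared are electronic ones, from the single level B3LYP-D3(BJ)/def2-SVP. The reaction energies in the gas phase are -20.7 kcal/mol (the phenyl member) and -8.7 kcal/mol (the cyano member); the difference comes to 12.0 kcal/mol, and the lower value belongs to the phenyl member. For the reaction energy in a conductor-like polarizable continuum model of toluene the calculation returns -19.4 kcal/mol for the phenyl member and -7.3 kcal/mol for the cyano member, so that the phenyl member lies 12.1 kcal/mol lower. The cyano member's reaction energy less the phenyl member's equals the energy of an exchange on paper, in which the cyano member's reaction runs forwards and the phenyl member's backwards. From the gas phase to the conductor-like model of toluene, +1.3 kcal/mol is the shift of the phenyl member's reaction energy and +1.4 kcal/mol that of the cyano member's; the difference was +12.0 kcal/mol and becomes +12.1 kcal/mol: a change of 0.1 kcal/mol. For 45 counted pairs from 38 reactions of the class, 0.2 kcal/mol is the median size of a difference's change, 0.5 kcal/mol that of a reaction energy's shift; in eight pairs out of ten the change is 0.5 kcal/mol or less; for the 33 pairs that can be ranked in the gas phase, the ranking in the conductor-like model of toluene is the same in 32, reversed in none and too close to call in 1; the pairs counted for the class include this pair. On a further pair from this class, take the difference as it stands in the gas phase and use that value in the conductor-like model of toluene: eight pairs out of ten stay within 0.5 kcal/mol; in 32 of the 33 ranked pairs the lower member stays the same; a difference changes by 0.2 kcal/mol in the median, a reaction energy on its own shifts by 0.5 kcal/mol: at least twice as much; the counts compare one setting with the other and give no verdict on the continuum model. Carried over unchanged, this pair's difference would be off by 0.1 kcal/mol, within the 0.5 kcal/mol allowed; the phenyl member stays the lower member, in the gas phase and in the conductor-like model of toluene.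

How often such an estimate holds was counted on some computed cases of the class; for further cases it may hold less often.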